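The question: for the step `c1ccc([N+:3](=[CH2:5])[O-:7])cc1.C/[CH:2]=[CH:4]\OC(F)(F)F>>C[C@@H:2]1[CH2:5][N:3](c2ccccc2)[O:7][C@@H:4]1OC(F)(F)F`, how high is the barrier, how long are the two forming bonds at the transition state, and where on the path does that transition state stand?

The forecaster could see the structures, the bonds that change and the level of theory, but it could see no number of the calculation. As drawn, from left to right, this step is a 1,3-dipolar cycloaddition of a nitrone to an alkene. Partner A is `[CH2:5]=[N+:3]([O-:7])c1ccccc1`, which bears N3, C5 and O7, and partner B is `C/[CH:2]=[CH:4]\OC(F)(F)F`, which bears C2 and C4. The drawing of partner A shows N3 carrying a phenyl ring, a double bond to C5 and a single bond to O7, with a formal positive charge on N3 and a formal negative charge on O7. In partner B, C2 bears the methyl group, C4 bears the trifluoromethoxy group, and the two carbons share a double bond. C5-C2 forms and O7-C4 forms, so a five-membered ring closes. C5-N3 drops to a single bond, and C2-C4 drops to a single bond.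

The forecaster thought that the oxygen on C4 would donate electron density toward C2, and it assumed that the trifluoromethyl group would damp this donation. The forecaster reasoned that partner B should be less reactive than a simple enol ether, and it judged the barrier from the complex of the two partners on that ground. The forecaster expected C5-C2 to be the shorter forming bond, since it mistook C5 for the most nucleophilic atom of the dipole, which in a nitrone is the oxygen. It argued that O7-C4 would stay longer because O7 is the more electronegative and, on that same mistaken premise, the less nucleophilic end. The forecaster inferred from these lengths that the transition state would be central.

Now to the calculation. The optimised saddle point carries a single imaginary frequency of 380i cm-1, and along the path the bonds change in one stage. The calculated structure has a C5-C2 distance of 2.18 Å at the transition state. The forecast of 2.22 Å for C5-C2 is 0.04 Å longer than the calculated value and counts as a hit. The second new bond comes out with an O7-C4 distance of 2.21 Å. The forecast of 2.45 Å for O7-C4 is 0.24 Å longer than the calculated value. The closed ring then shows a C5-C2 distance of 1.53 Å at the product end of the path and an O7-C4 distance of 1.39 Å.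

The next question is where the saddle point stands on the path. The charges are IAO charges and the bond orders are of Wiberg's kind, in the IAO basis, at B3LYP-D3(BJ)/def2-SVP. The new bonds appear as C5-C2 with a bond order of 0.37 at the transition state and O7-C4 with a bond order of 0.27. The bonds of the two partners stand at C5-N3 with a bond order of 1.35, C2-C4 with a bond order of 1.50 and N3-O7 with a bond order of 1.21. The two forming bonds have made 33% of their change in bond order on average, and the structure has a synchronicity of 0.84 at the transition state. The blind forecast that the transition state would be central does not hold: this is an early transition state.

That leaves the height of the step. Energies are given in electronic energy at B3LYP-D3(BJ)/def2-TZVP//B3LYP-D3(BJ)/def2-SVP in the gas phase and a barrier is counted from the complex of the two partners, unless something else is named. Between the two ends of the path, the calculation places a -28.3 kcal/mol reaction energy between the minima at the two ends of the path, in electronic energy at B3LYP-D3(BJ)/def2-TZVP//B3LYP-D3(BJ)/def2-SVP in the gas phase. Reaching the saddle point costs each partner some distortion: the electronic distortion energy of partner A at B3LYP-D3(BJ)/def2-SVP in the gas phase, 10.3 kcal/mol, is larger than that of partner B, 8.0 kcal/mol. Set against this stands an electronic interaction energy of -14.3 kcal/mol between the two distorted partners at the transition state at B3LYP-D3(BJ)/def2-SVP in the gas phase. For the step itself, the computed result is a 13.0 kcal/mol barrier above the complex of the two partners, in electronic energy at B3LYP-D3(BJ)/def2-TZVP//B3LYP-D3(BJ)/def2-SVP in the gas phase. The blind forecast of 16.5 kcal/mol for the barrier in electronic energy above the complex of the two partners at B3LYP-D3(BJ)/def2-TZVP//B3LYP-D3(BJ)/def2-SVP in the gas phase lies 3.5 kcal/mol over the calculated value. On the same geometries the more reliable ωB97M-V/def2-TZVP gives this step a reaction energy of -38.4 kcal/mol.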